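`COC(=O)[c:5]1c(=O)o[cH:3][cH:8][cH:9]1.COC[CH:7]=[CH2:1]`

Do C5-C7 and C3-C1 have to be made here, and does any bond have to be broken? Look for those labels in the reaction as drawn: `COC(=O)[c:5]1c(=O)o[cH:3][cH:8][cH:9]1.COC[CH:7]=[CH2:1]>>COC[C@@H:7]1[C@@:5]2(C(=O)OC)C(=O)O[C@H:3]([CH:8]=[CH:9]2)[CH2:1]1`. The step drawn here, read from left to right, is a Diels-Alder reaction of a 2-pyrone with an alkene.

What are the molecules on the left? You have `COC(=O)[c:5]1[cH:9][cH:8][cH:3]oc1=O`, a six-membered ring holding one oxygen. That ring oxygen is bonded to C3 on one side and to the lactone carbonyl carbon on the other. The drawn double bonds of the ring are C5-C9 and C8-C3, joined through C9-C8. Its partner is `[CH2:1]=[CH:7]COC`, allyl methyl ether, with its double bond at C7-C1.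

What do the reacting atoms carry? C5 bears the methyl ester group and is bonded to the lactone carbonyl carbon. C3 bears one hydrogen and the ring oxygen. C7 bears one hydrogen and the methoxymethyl group, and C1 is a methylene end.

Now turn to the right-hand side, `COC[C@H:7]1[CH2:1][C@H:3]2[CH:8]=[CH:9][C@:5]1(C(=O)OC)C(=O)O2`. C5-C7 forms and C3-C1 forms, and you can count these as the two new bonds. No link between two atoms is gone. C5-C9 drops to a single bond, C8-C3 drops to a single bond, and C7-C1 drops to a single bond, while C9-C8 rises to a double bond. What shape do you get? C5 and C3 are bridgeheads of a bicyclic lactone, joined by three bridges: the lactone carbonyl carbon with the ring oxygen, C9 with C8, and C7 with C1.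

The energies are electronic, in the gas phase; both levels are run on one set of geometries, from B3LYP-D3(BJ)/def2-SVP; reaction energies are differences between the separate, relaxed molecules of the two sides. From M06-2X/def2-TZVP to ωB97M-V/def2-TZVP this step's reaction energy goes from -29.9 kcal/mol to -34.2 kcal/mol, a shift of -4.3 kcal/mol. Within the class, over 317 counted steps, the median shift is -4.1 kcal/mol and eight of ten fall between -4.7 kcal/mol and -3.5 kcal/mol; this step, one of those counted, lies inside that span. On a further step of the class, take 4.1 kcal/mol off its reaction energy at M06-2X/def2-TZVP to estimate the one at ωB97M-V/def2-TZVP, with a margin of 0.6 kcal/mol, that span's farthest reach from its median; what the margin covers is the shift's spread among the counted steps, not the error of either level. Applied to this step, the rule turns -29.9 kcal/mol into -34.0 kcal/mol (less 4.1 kcal/mol); the value computed at ωB97M-V/def2-TZVP is -34.2 kcal/mol; the difference, 0.2 kcal/mol, is inside the margin.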